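Notes on this one, starting from the groups around the reacting atoms as drawn: `[BH3-:1][NH3+:5].C[C:3](C)=[N:7]c1ccc(Br)cc1>>[BH2:1][NH2:5].C[CH:3](C)[NH:7]c1ccc(Br)cc1`. As drawn, from left to right, this step is a transfer of two hydrogens from an amine borane to an imine.

Left molecule to begin with. B1 and N5 are joined directly, and each carries three hydrogens, with nothing but hydrogen on either atom beyond the bond between them. Formal charges as drawn: minus on B1, plus on N5. Two of the six hydrogens are named here for the atoms they start on, H1 on B1 and H5 on N5. The other four stay on their atoms on both sides of the arrow.

The partner is neutral as drawn. Its C3 carries two methyl groups and a double bond to N7, and it has no hydrogen. N7 carries the aryl group and has no hydrogen either. That aryl group is a six-membered carbon ring with a bromine opposite its point of attachment.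

Now the changes. B1-H1 breaks and H1-C3 forms. H5-N5 breaks and H5-N7 forms. So two bonds form and two break, and each named hydrogen passes from one molecule to the other: the hydrogen from boron goes to the carbon end of the imine double bond, the hydrogen from nitrogen to the nitrogen end. C3-N7 drops to a single bond. B1-N5 is drawn single on both sides of the arrow.

New on the right: a neutral molecule with two hydrogens on B1 and two on N5, and an amine in which C3 bears the former H1 and N7 bears the former H5.

Both barriers count from the separated molecules, at B3LYP-D3(BJ)/def2-SVP in the gas phase, with geometries and harmonic frequencies of that level; in this class two molecules meet at the saddle point. The energy that vibrations keep at absolute zero, the zero-point energy, differs between starting point and saddle point: that difference is added. This reaction's barrier: 5.3 kcal/mol in electronic energy, 4.2 kcal/mol with zero-point energy; the correction is -1.1 kcal/mol. 49 reactions counted for the class: a median correction of -1.3 kcal/mol, four in five between -1.9 kcal/mol and -0.8 kcal/mol. For a further reaction of the class: its electronic barrier less 1.3 kcal/mol, margin 0.6 kcal/mol: enough in at least four of five counted reactions. Here: 5.3 kcal/mol less 1.3 kcal/mol leaves 4.0 kcal/mol, against 4.2 kcal/mol computed: 0.2 kcal/mol apart, inside the margin. B3LYP-D3(BJ)/def2-SVP puts this step's electronic barrier too low: on the same geometries ωB97M-V/def2-TZVP gives 12.4 kcal/mol.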